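How does this fluorinated diene rearrange, and how high is its barrier?

The bonds change in a ring of six atoms at the saddle point, a boat, and you can find those six atoms in the reaction as drawn: `F[C:5](=[CH2:6])[CH2:4][CH2:7][C:8](F)=[CH2:1]>>F[C:5]([CH2:6][CH2:1][C:8](F)=[CH2:7])=[CH2:4]`. Walk along the reactant with me. Start at the methylene end C6, which carries a double bond to C5. C5 bears a fluorine and is joined to the methylene carbon C4. C4 is joined to the methylene carbon C7, and C7 is joined to C8. C8 bears the other fluorine and a double bond to the methylene end C1. So the reactant is an open chain of six carbons, with a double bond at each end and the single bond C4-C7 in the middle.

Now look across the arrow. On the right, C6 and C1 are bonded to each other, so C6-C1 forms, and it is the one new bond. C4 and C7 no longer share a bond, so C4-C7 breaks. The double bonds have shifted as well: C5-C4 rises to a double bond, C7-C8 rises to a double bond, C6-C5 drops to a single bond, and C8-C1 drops to a single bond. Each of these six bonds joins two neighbours in the ring of the saddle point.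

Read the product along its chain and you meet C4, C5, C6, C1, C8 and C7, again with a double bond at each end. Each fluorine stays on its carbon, C5 and C8. Without labels the two sides are one and the same molecule, `C=C(F)CCC(=C)F` and `C=C(F)CCC(=C)F`, and the labels alone tell them apart.

No structure was relaxed in a solvent: each number there rests on single points at the gas-phase geometries and is set against the gas phase; energies are electronic, at B3LYP-D3(BJ)/def2-SVP, the barrier counted from the minimum at the reactant end of the path; 0.5 kcal/mol or less counts as about the same. The calculation gives this step a barrier of 40.5 kcal/mol in the gas phase. For acetonitrile, the conductor-like model lowers the barrier by 0.7 kcal/mol; SMD lowers it by 0.7 kcal/mol. For toluene, the conductor-like model lowers the barrier by 0.3 kcal/mol; SMD lowers it by 0.2 kcal/mol: both count as about the same as in the gas phase. In the conductor-like model the barrier comes out about the same in acetonitrile and in toluene: 0.4 kcal/mol apart. Charges are IAO charges. The labelled atoms are the six carbons C6, C5, C4, C7, C8 and C1 as drawn: C6-C1 forms, C4-C7 breaks, C5-C4 rises to a double bond, C7-C8 rises to a double bond, C6-C5 drops to a single bond, and C8-C1 drops to a single bond. Signs aside, the labelled atoms bear about as much charge at the transition state as at the reactant end of the path. Of every 100 steps computed alike whose labelled atoms bear about as much charge, signs aside, at the transition state, acetonitrile in the conductor-like model lowers the barrier in 54, leaves it about the same in 33 and raises it in 13: this step is one of the 54 with the lower barrier; in SMD acetonitrile lowers this step's barrier.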